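`C[C@@H]1[C@@H](C=O)[C@@H:5]2[CH:3]=[N:6][C@H:9]1[N:7]=[N:1]2>>C[C@@H]1[C@@H](C=O)[CH:5]=[CH:3][N:6]=[CH:9]1.[N:1]#[N:7]`

`CC(C)[C@@H]1[C@@H](C)[C@@H:9]2[N:7]=[N:1][C@H:5]1[CH:3]=[N:6]2>>CC(C)[C@@H]1[C@@H](C)[CH:9]=[N:6][CH:3]=[CH:5]1.[N:1]#[N:7]`

The two reactions shown share their class: either one, taken from left to right as drawn, is a retro-Diels-Alder loss of dinitrogen from the bridged adduct of an azine and an alkene or allene.

The formyl member and the isopropyl member carry the same labelled atoms and change the same bonds. On the left-hand side of each stands one bridged molecule with C5 and C9 as bridgeheads, joined by three bridges: N1 and N7 with a double bond between them, C3 and N6 with a double bond between them, and two ring carbons that carry the substituents. On the right-hand side stand two molecules: dinitrogen, made of N1 and N7, and a ring of C5, C3, N6, C9 and the two substituted carbons. That ring has six members. C5-N1 and N7-C9 break. N1-N7 rises to a triple bond, C5-C3 rises to a double bond, C9-N6 rises to a double bond, and N6-C3 drops to a single bond. The changed group is the substituent on the ring carbon bonded to C5: formyl in the formyl member, isopropyl in the isopropyl member. It stands on no atom whose bonds change. Its neighbour C5 is a bridgehead on the left-hand side and a double-bonded ring carbon on the right-hand side. The other substituted carbon, bonded to C9, carries a methyl group in both members.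

Either member's reaction energy is a difference between the separate, relaxed molecules of the two sides: right-hand side less left-hand side; structures are not part of the comparison: reactants and products are those optimised at B3LYP-D3(BJ)/def2-SVP for both levels; only the level changes; the reaction energies stay electronic and in the gas phase; lower means further towards the negative; at 1.0 kcal/mol or less apart, two reaction energies are too close to call.

At M06-2X/def2-TZVP the formyl member shows a reaction energy of -36.5 kcal/mol, the isopropyl member one of -34.6 kcal/mol, so that the formyl member lies 1.9 kcal/mol lower.

The reaction energies at ωB97M-V/def2-TZVP are -34.4 kcal/mol (the formyl member) and -32.5 kcal/mol (the isopropyl member): the formyl member is lower in reaction energy by 1.9 kcal/mol.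

The difference, the isopropyl member's reaction energy less the formyl member's, is itself a reaction energy: that of a formal exchange, the isopropyl member's reaction run forwards and the formyl member's run backwards.

On going from M06-2X/def2-TZVP to ωB97M-V/def2-TZVP the reaction energy of the formyl member shifts by +2.1 kcal/mol, the one of the isopropyl member by +2.1 kcal/mol: the difference stays at +1.9 kcal/mol, the same to the tenth.

From 385 reactions of this class 416 pairs were formed and counted: signs aside, the median is 2.0 kcal/mol for a reaction energy's shift and 0.2 kcal/mol for a difference's change, and 0.3 kcal/mol bounds the change in eight pairs out of ten; a lower member is named at M06-2X/def2-TZVP in 201 pairs; at ωB97M-V/def2-TZVP that member stays lower in 183, gives way in none, and the call is too close in 18; the pairs counted for the class include this pair.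

For a pair of the class that was not counted, the difference at ωB97M-V/def2-TZVP can be put equal to the one at M06-2X/def2-TZVP, a rule that is off by 0.3 kcal/mol or less eight times out of ten; of the 201 ranked pairs the ranking survives in 183; a difference changes by 0.2 kcal/mol in the median, a reaction energy on its own shifts by 2.0 kcal/mol: at least twice as much; the accuracy of either level is not what these counts test.

The rule holds exactly here: the difference is the same to the tenth at both settings; the formyl member stays the lower member, at M06-2X/def2-TZVP and at ωB97M-V/def2-TZVP.

How often such an estimate holds was counted on some computed cases of the class; for further cases it may hold less often.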